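`CC[N+:5](=[CH2:6])[O-:2].N#CC[CH:1]=[CH2:3]>>CC[N:5]1[CH2:6][CH2:3][C@H:1](CC#N)[O:2]1`

`COC(=O)C[N+:5](=[CH2:6])[O-:2].N#CC[CH:1]=[CH2:3]>>COC(=O)C[N:5]1[CH2:6][CH2:3][C@H:1](CC#N)[O:2]1`

Each of the two reactions drawn here, read from left to right, is a 1,3-dipolar cycloaddition of a nitrone to an alkene.

Both reactions share the alkene partner, `[CH2:3]=[CH:1]CC#N`, whose C1 carries a cyanomethyl group and whose C3 is an unsubstituted methylene end. Both also share the reacting core of the nitrone: a methylene carbon, C6, joined by a double bond to a positively charged N5, which also holds a negatively charged O2. In the ethyl member and the (methoxycarbonyl)methyl member alike, two new bonds form, C6-C3 and O2-C1. As drawn, no bond breaks: C6-N5 drops to a single bond, C3-C1 drops to a single bond, and the formal charges on N5 and O2 are gone.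

The one group that is changed sits on N5: an ethyl group in the nitrone of the ethyl member, `[CH2:6]=[N+:5]([O-:2])CC`, and a methylene carrying a methyl ester in the nitrone of the (methoxycarbonyl)methyl member, `[CH2:6]=[N+:5]([O-:2])CC(=O)OC`. N5 takes up no new bond; it is bonded directly to C6 and to O2, the nitrone atoms that do.

The products, `CC[N:5]1[CH2:6][CH2:3][C@H:1](CC#N)[O:2]1` for the ethyl member and `COC(=O)C[N:5]1[CH2:6][CH2:3][C@H:1](CC#N)[O:2]1` for the (methoxycarbonyl)methyl member, are isoxazolidines: saturated rings of five atoms running N5, C6, C3, C1, O2, with the changed group on N5 and the cyanomethyl group on C1.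

Gaps of 1.0 kcal/mol or less are left uncalled; the energies at both levels rest on the geometries optimised at B3LYP-D3(BJ)/def2-SVP; the two barriers have one kind of zero: the separated molecules; all barriers here are electronic energies in the gas phase.

At M06-2X/def2-TZVP, the ethyl member has a barrier of 9.4 kcal/mol and the (methoxycarbonyl)methyl member one of 7.8 kcal/mol; the (methoxycarbonyl)methyl member's is the lower by 1.6 kcal/mol.

The barriers at ωB97M-V/def2-TZVP are 8.9 kcal/mol for the ethyl member and 7.3 kcal/mol for the (methoxycarbonyl)methyl member: the two lie 1.6 kcal/mol apart, and the (methoxycarbonyl)methyl member has the lower barrier.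

The barriers move by -0.5 kcal/mol for the ethyl member and by -0.5 kcal/mol for the (methoxycarbonyl)methyl member between M06-2X/def2-TZVP and ωB97M-V/def2-TZVP; the gap, the (methoxycarbonyl)methyl member's barrier less the ethyl member's, stays at -1.6 kcal/mol: no move, to the tenth.

With 268 pairs of 330 reactions of this class counted, 0.7 kcal/mol is the median size of a barrier's move and 0.2 kcal/mol that of a gap's; eight of ten gaps move by 0.5 kcal/mol or less; of the 170 pairs whose gap is called at M06-2X/def2-TZVP, the order is kept at ωB97M-V/def2-TZVP by 159, turned round by none and too close to call for 11; this pair is among those counted.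

When a further pair of the class is taken up, take the gap at M06-2X/def2-TZVP as the estimate of the gap at ωB97M-V/def2-TZVP, usually to within 0.5 kcal/mol; a barrier by itself moves by 0.7 kcal/mol in the median, at least twice as far as a gap (0.2 kcal/mol); these numbers are on the change of level alone, not on how true either level is.

The gap of this pair moves by 0.0 kcal/mol, which lies within the 0.5 kcal/mol of eight in ten; the pair's order holds: the (methoxycarbonyl)methyl member has the lower barrier at M06-2X/def2-TZVP and at ωB97M-V/def2-TZVP.

How often such an estimate holds was counted on some computed cases of the class; for further cases it may hold less often.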